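Question: in the step `C[C:7](CC1CCC1)=[O+:9][BH3-:3]>>C[C@H:7](CC1CCC1)[O:9][BH2:3]`, how far along its path does the saddle point lie, how does that go with the reaction energy, and does this step go with its class?

As drawn, C7 has three neighbours in the reactant: a methyl group, a methylene group and O9. It bears no hydrogen of its own. The methylene group links C7 to a saturated carbocycle. That ring is a cyclobutane of four carbon atoms, with no substituent other than the methylene group. O9 is joined to C7 by a double bond and to B3 by a single bond, and it carries a formal positive charge. B3 carries a formal negative charge and has four neighbours: O9, H3 and two further hydrogens. Oxygen and boron are the only atoms in the molecule besides carbon and hydrogen. The reactant, `[BH3-][O+]=C(C)CC1CCC1`, is a ketone with a borane on its oxygen, and the product is `BO[C@H](C)CC1CCC1`.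

The step drawn here, read from left to right, is a hydride shift from boron to carbon in the Lewis adduct of a borane and a carbonyl compound.

The named atoms of the reactant make a chain: H3, B3, O9, C7. In the step, H3 moves from one end of this chain to the other. One bond forms and one breaks: H3-C7 forms, and B3-H3 breaks. C7-O9 drops to a single bond. B3-O9 is drawn as a single bond on both sides. The product is drawn with no formal charge on any atom. In the product C7 has four different neighbours: the methyl group, the methylene group, the former H3 and O9. It is a stereocentre, drawn with one defined configuration. B3 now has three neighbours: O9 and the two hydrogens that stay on it. O9 is bonded to C7 and to B3 in both structures. None of the bonds in the methyl group, the methylene group or the cyclobutane ring stands among those that change.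

A bond's progress is the share made of its change in Wiberg bond order from end to end of the path; the energies, electronic, in the gas phase, at B3LYP-D3(BJ)/def2-SVP, count from the minimum at the reactant end of the path. 16.8 kcal/mol is the barrier, -30.6 kcal/mol the reaction energy. The saddle point has H3-C7 at 2.16 Å (bond order 0.04) and B3-H3 at 1.23 Å (bond order 0.91). There the two forming and breaking bonds have come 4% of their way on the mean; in its class, 180 steps computed alike, the median is 11% and eight of ten lie between 4% and 14%: this step lies at the lower edge of that span, within a point of its end. Cut in two at their median reaction energy, -37.6 kcal/mol, these steps part so: the more downhill half has its saddle points at a median of 12%, the other half at 9%: 3 points apart, the more downhill half the further along, but step by step the tie is weak (a correlation of -0.23 between reaction energy and progress; short of -0.50): in this class the two halves do not part clearly; this step is of the less downhill half. Its class beside two others computed alike, in the order of their median reaction energies; each gives that median and the median of how far the bonds have come at the saddle points: this step's own class, 180 steps: -37.6 kcal/mol, 11%; 97 steps of the kind a ring closure of an N-acyl nitrile imine to a 1,3,4-oxadiazole: -31.8 kcal/mol, 16%; 37 steps of the kind a five-centre loss of nitrous acid from a nitroalkane: +18.9 kcal/mol, 61%. In this step's class the bonds have come within 7 points of the class's median in eight of ten or more of the steps: so much to allow for on a next step of the class. At the more reliable ωB97M-V/def2-TZVP the median reaction energy for the ring closure of an N-acyl nitrile imine to a 1,3,4-oxadiazole would be about -41 kcal/mol in place of -31.8 kcal/mol.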